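How do these two molecules join up, and how high is the climb?

Start with the drawing: `C[N-:3][N+:2]#[C:6]C(F)(F)F.CC[CH:5]=[S:7]>>CC[C@@H:5]1[N:3](C)[N:2]=[C:6](C(F)(F)F)[S:7]1`. Partner A is `C[N-:3][N+:2]#[C:6]C(F)(F)F`, which bears N2, N3 and C6, and partner B is `CC[CH:5]=[S:7]`, which bears C5 and S7. In partner A, N3 carries a methyl group and the formal negative charge, N2 carries the formal positive charge, and C6, triple-bonded to N2, carries the trifluoromethyl group. In partner B, C5 carries an ethyl group and one hydrogen and is double-bonded to S7.

The step drawn here, read from left to right, is a 1,3-dipolar cycloaddition of a nitrile imine to a thiocarbonyl group.

Now compare the two sides. C6-S7 and N3-C5 are the new bonds, and a ring closes through C5, N3, N2, C6 and S7. S7-C5 drops to a single bond. C6-N2 is drawn triple on the left and double on the right. That leaves some open questions. How long are the two new bonds at the transition state? Does one of them run ahead of the other? Where does the transition state lie between the two ends of the path? And what does the step cost?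

Take the lengths. The optimised transition state has 2.63 Å for C6-S7 and 2.83 Å for N3-C5 at the transition state. At the other end of the path stand C6-S7 at 1.78 Å at the product end of the path and N3-C5 at 1.48 Å.

For the progress of each bond, a word on the terms: charges are IAO charges and bond orders are Wiberg bond orders in the IAO basis, at B3LYP-D3(BJ)/def2-SVP. The new bonds show a bond order of 0.16 for C6-S7 at the transition state and a bond order of 0.09 for N3-C5. The multiple bonds of the two partners stand at a bond order of 2.04 for C6-N2 and a bond order of 1.81 for S7-C5. Measured against its whole change, C6-S7 stands at 12% of its change in bond order, and N3-C5 stands at 9% of its change in bond order. So does one bond run ahead? In the calculation, at the transition state, C6-S7 and N3-C5 are about equally far along. The two forming bonds have made 10% of their change in bond order on average at the transition state, and the transition state is early.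

Which pairing of frontier orbitals has the narrower gap? Here, the gap from the HOMO of partner A to the LUMO of partner B at B3LYP-D3(BJ)/def2-SVP, 4.9 eV, is larger than the gap from the HOMO of partner B to the LUMO of partner A at B3LYP-D3(BJ)/def2-SVP, 4.6 eV.

Now we can turn to energies, and what follows is free energy (harmonic, 1 atm) at M06-2X/def2-TZVP on geometries from B3LYP-D3(BJ)/def2-SVP in the gas phase wherever nothing else is named, with each barrier counted from the separated molecules. What does it cost to bend each partner into its transition-state shape? On this question, the electronic distortion energy of partner B at B3LYP-D3(BJ)/def2-SVP in the gas phase, 1.3 kcal/mol, is smaller than that of partner A, 3.2 kcal/mol. Set against that cost is an electronic interaction energy of -10.7 kcal/mol between the two distorted partners at the transition state at B3LYP-D3(BJ)/def2-SVP in the gas phase.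

How high is the climb, then? The step has a barrier of 12.9 kcal/mol in free energy (harmonic, 1 atm) above the separated molecules at M06-2X/def2-TZVP//B3LYP-D3(BJ)/def2-SVP in the gas phase.

And where does it end? The path finishes with a reaction energy of -50.2 kcal/mol in free energy (harmonic, 1 atm) between the separate, relaxed molecules of the two sides at M06-2X/def2-TZVP//B3LYP-D3(BJ)/def2-SVP in the gas phase.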